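`Clc1ccc[c:9]([CH-:7][O:5][CH2:1][CH:2]=[CH2:6])c1`

Two drawn bonds decide this step: C6-C7 forms and C1-O5 breaks. In the reactant, O5 joins C7 to C1, and C1 is bound to C2, which carries the double bond to C6. That double bond shifts: C2-C6 drops to a single bond and C1-C2 rises to a double bond. The formal negative charge stands on C7 on the left and on O5 on the right. The step reads `Clc1ccc[c:9]([CH-:7][O:5][CH2:1][CH:2]=[CH2:6])c1>>Clc1ccc[c:9]([C@H:7]([CH2:6][CH:2]=[CH2:1])[O-:5])c1`.

The step drawn here, read from left to right, is a [2,3]-Wittig rearrangement.

How high is the saddle point between these two ends, and what becomes of that number when the kind of energy, the level or the medium is changed? The level is ωB97M-V/def2-TZVP//B3LYP-D3(BJ)/def2-SVP in the gas phase, the energies are given in electronic energy and a barrier is counted from the reactant at its lowest located minimum, unless something else is named. For this rearrangement the calculation gives a barrier of 12.5 kcal/mol at ωB97M-V/def2-TZVP//B3LYP-D3(BJ)/def2-SVP in the gas phase, in electronic energy, above the reactant at its lowest located minimum.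

What do the vibrations and the thermal terms make of that number? The next kind of energy brings a barrier of 11.6 kcal/mol at ωB97M-V/def2-TZVP//B3LYP-D3(BJ)/def2-SVP in the gas phase, in electronic energy with zero-point energy, above the reactant at its lowest located minimum. Then comes a barrier of 11.3 kcal/mol at ωB97M-V/def2-TZVP//B3LYP-D3(BJ)/def2-SVP in the gas phase, in enthalpy, above the reactant at its lowest located minimum. Free energy yields a barrier of 12.1 kcal/mol at ωB97M-V/def2-TZVP//B3LYP-D3(BJ)/def2-SVP in the gas phase, in free energy (harmonic, 1 atm), above the reactant at its lowest located minimum. Changing the standard state gives a barrier of 12.1 kcal/mol at ωB97M-V/def2-TZVP//B3LYP-D3(BJ)/def2-SVP in the gas phase, in free energy (harmonic, 1 M), above the reactant at its lowest located minimum.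

How are the soft vibrations handled? The treatment of low modes after Grimme gives each vibration an entropy between that of a harmonic oscillator and that of a free rotor, the closer to the rotor the softer the vibration, while zero-point energy and enthalpy stay harmonic. That treatment yields a barrier of 12.0 kcal/mol at ωB97M-V/def2-TZVP//B3LYP-D3(BJ)/def2-SVP in the gas phase, in free energy (low modes after Grimme, 1 atm), above the reactant at its lowest located minimum. Its counterpart at the other standard state is a barrier of 12.0 kcal/mol at ωB97M-V/def2-TZVP//B3LYP-D3(BJ)/def2-SVP in the gas phase, in free energy (low modes after Grimme, 1 M), above the reactant at its lowest located minimum.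

What does the level of theory do with the geometries held fixed? One set of structures, the saddle point and the minima on both sides as optimised at B3LYP-D3(BJ)/def2-SVP, gives a barrier in electronic energy above the reactant at its lowest located minimum in the gas phase of 5.8 kcal/mol at B3LYP-D3(BJ)/def2-SVP, 11.8 kcal/mol at M06-2X/def2-TZVP, 8.1 kcal/mol at PBE0-D3(BJ)/def2-SVP, 10.6 kcal/mol at ωB97X-D/6-311+G(d,p) and 12.5 kcal/mol at ωB97M-V/def2-TZVP. Set against the level of the geometry, going from B3LYP-D3(BJ)/def2-SVP to PBE0-D3(BJ)/def2-SVP//B3LYP-D3(BJ)/def2-SVP, in electronic energy in the gas phase, raises the barrier, counted from the reactant at its lowest located minimum, by 2.3 kcal/mol. Likewise, going from B3LYP-D3(BJ)/def2-SVP to ωB97X-D/6-311+G(d,p)//B3LYP-D3(BJ)/def2-SVP, in electronic energy in the gas phase, raises the barrier, counted from the reactant at its lowest located minimum, by 4.8 kcal/mol. Finally, going from B3LYP-D3(BJ)/def2-SVP to M06-2X/def2-TZVP//B3LYP-D3(BJ)/def2-SVP, in electronic energy in the gas phase, raises the barrier, counted from the reactant at its lowest located minimum, by 6.0 kcal/mol.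

What does a surrounding continuum do? In the calculation, the barrier, counted from the reactant at its lowest located minimum, moves by 1.0 kcal/mol on the way from the gas phase into a conductor-like polarizable continuum model of toluene, at B3LYP-D3(BJ)/def2-SVP, in electronic energy: the two values count as about the same. With the second model of that solvent, the barrier, counted from the reactant at its lowest located minimum, moves by 1.0 kcal/mol on the way from the gas phase into the SMD (solvation model based on density) continuum model of toluene, at B3LYP-D3(BJ)/def2-SVP, in electronic energy: the two values count as about the same. In the other solvent, the barrier, counted from the reactant at its lowest located minimum, rises by 2.0 kcal/mol on the way from the gas phase into a conductor-like polarizable continuum model of acetonitrile, at B3LYP-D3(BJ)/def2-SVP, in electronic energy. With its second model, the barrier, counted from the reactant at its lowest located minimum, rises by 2.5 kcal/mol on the way from the gas phase into the SMD (solvation model based on density) continuum model of acetonitrile, at B3LYP-D3(BJ)/def2-SVP, in electronic energy.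

Where does the step lead?

The rearrangement shows a reaction energy of -18.5 kcal/mol at B3LYP-D3(BJ)/def2-SVP in the gas phase, in electronic energy, between the minima at the two ends of the path.

The step has a reaction energy of -22.8 kcal/mol at ωB97M-V/def2-TZVP//B3LYP-D3(BJ)/def2-SVP in the gas phase, in electronic energy, between the minima at the two ends of the path.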